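Which bonds have to be made and which broken? You read that off the reaction as drawn: `[H]/N=[C:9](/[N:5]=[N:2]\C)[C:3](C)(C)[CH3:8]>>C[C:3](C)=[CH2:8].C[NH:2][N:5]=[C:9]=N`. N2-H8 forms, while C8-H8 and C3-C9 break. C3-C8 rises to a double bond, C9-N5 rises to a double bond, and N5-N2 drops to a single bond. Follow the hydrogen H8: it leaves C8, a methyl carbon on C3, and ends on N2, the nitrogen that bears the methyl group. At the saddle point, the reacting atoms H8, C8, C3, C9, N5 and N2 form a ring of six atoms.

That saddle point and the minima on both sides were optimised at B3LYP-D3(BJ)/def2-SVP in the gas phase. B3LYP/def2-SVP and M06-2X/def2-TZVP are single points on those structures. Two questions are open now. How high is the barrier at each of these levels? And how far apart do the numbers sit from one level to the next?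

One convention for you: what follows is electronic energy at B3LYP-D3(BJ)/def2-SVP in the gas phase wherever nothing else is named, with each barrier counted from the minimum at the reactant end of the path. Start with the level that found the structures. For this step the calculation arrives at a barrier of 48.2 kcal/mol in electronic energy above the minimum at the reactant end of the path at B3LYP-D3(BJ)/def2-SVP in the gas phase. What comes from the first of the two single points? The computed step has a barrier of 49.2 kcal/mol in electronic energy above the minimum at the reactant end of the path at B3LYP/def2-SVP//B3LYP-D3(BJ)/def2-SVP in the gas phase. And from the second single point? Here you read a barrier of 57.0 kcal/mol in electronic energy above the minimum at the reactant end of the path at M06-2X/def2-TZVP//B3LYP-D3(BJ)/def2-SVP in the gas phase.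

Now the other end of the path. Where do the two minima stand against each other? The step comes out with a reaction energy in electronic energy between the minima at the two ends of the path at B3LYP-D3(BJ)/def2-SVP in the gas phase that comes to 11.8 kcal/mol. Taking the levels in the same order, next stands a reaction energy in electronic energy between the minima at the two ends of the path at B3LYP/def2-SVP//B3LYP-D3(BJ)/def2-SVP in the gas phase that comes to 8.5 kcal/mol. The last of the three closes with a reaction energy in electronic energy between the minima at the two ends of the path at M06-2X/def2-TZVP//B3LYP-D3(BJ)/def2-SVP in the gas phase that comes to 13.9 kcal/mol.

Now the shifts, counted against the level of the geometry. What is the dispersion term worth in the barrier? At B3LYP-D3(BJ)/def2-SVP, in electronic energy, the D3(BJ) dispersion term moves the barrier, counted from the minimum at the reactant end of the path, by 0.9 kcal/mol, which counts as about the same. And how far does the barrier at the remaining level stand from the geometry's own? Going from B3LYP-D3(BJ)/def2-SVP to M06-2X/def2-TZVP//B3LYP-D3(BJ)/def2-SVP, in electronic energy in the gas phase, raises the barrier, counted from the minimum at the reactant end of the path, by 8.8 kcal/mol.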